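`[Cu:2]<-1([B:3]2OCCO2)(<-[P:1](C)(c2ccccc2)C)<-[CH2:5]=[CH:4]1Cc1c(C)n2c(nc(c2)-c2nc(on2)C)nc1OC`

A: The organic partner is the alkene C4-C5, which sits on Cu2; C4 carries a methylene that leads to an imidazopyrimidine bearing methyl, methoxy and methyloxadiazole groups. `[Cu:2]<-1([B:3]2OCCO2)(<-[P:1](C)(c2ccccc2)C)<-[CH2:5]=[CH:4]1Cc1c(C)n2c(nc(c2)-c2nc(on2)C)nc1OC>>[Cu:2]([C@H:4]([CH2:5][B:3]1OCCO1)Cc1c(OC)nc2nc(cn2c1C)-c1noc(n1)C)<-[P:1](C)(c1ccccc1)C`

B: An arrow shows a ligand atom that lends electrons to the metal, and arrows from neighbouring carbons stand for one side-on hold.

A: What else sits on the metal?

B: The ligands of Cu2 at the start include dimethylphenylphosphine and a boryl group. The boron of that boryl group belongs to a dioxaborolane ring.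

A: What happens in the step?

B: The step is the shift of a boryl group from copper to the end carbon of a bound alkene. As drawn, C5-B3 forms, and Cu2-B3 and Cu2-C5 break.

A: What does the account leave aside, and how was it treated?

B: This is one step of the cycle, from a complex treated as already formed. The direction of addition was fixed by the drawing and not chosen by the calculation, and the direction that puts Cu2 on C5 is not covered here. No other reactive group of the molecule was tried. All three points were treated as singlets. Both energies and geometries are those of OrbMol v2 (a neural network potential); OrbMol v2 approximates ωB97M-V/def2-TZVPD, and a small network taught at that level on like steps corrected both geometries and energies. Zero-point energy is left out of the electronic energies.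

B: The forecaster was given the drawing, the kind of step, the method and a note on the starting form, and no number. The forecaster reasoned that the boryl group was a strong donor whose boron kept an empty orbital, only partly quenched by the two ring oxygens, and it expected a short four-centred slide from an alkene already held side-on. It judged that C5, the less hindered end, would attack that orbital while C4, with its bulky substituent, stayed on copper as the new alkyl. It reasoned that the small boryl ring added little hindrance, that the phosphine would bend easily as the complex moved from trigonal towards linear, and that the unactivated alkene kept the barrier moderate rather than tiny. It expected a strongly downhill step, with the new carbon-boron bond and a nearly linear copper alkyl outweighing the loss of the copper-boron bond. It also judged the saddle point early, with boron already bridging towards C5 and the copper-boron bond stretching modestly.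

A: What did the calculation find for the climb?

B: Barriers count from the starting form, in gas-phase electronic energy. The step costs a barrier of 14.6 kcal/mol. A single initial conformer underlies the barrier. On the barrier the forecaster offered 11.0 kcal/mol, which is 3.6 kcal/mol too low.

A: And the overall energy change?

B: Counted from the start, the final form is 15.2 kcal/mol lower. On end minus start the forecaster gave -24.0 kcal/mol, which is 8.8 kcal/mol too low. The step also carries a barrier that comes to 29.8 kcal/mol for the way back.

A: How do the bonds around the alkene read?

B: At the end C5-B3 comes to 1.56 Å. At the start Cu2-C5 is 2.11 Å, at the transition state 1.98 Å, at the end 2.91 Å. At the start C4-C5 is 1.36 Å, at the transition state 1.47 Å, at the end 1.56 Å. Cu2-C4 measures 2.02 Å in the transition structure, against 2.18 Å at the start and 1.98 Å at the end. Cu2-P1 passes from 2.29 Å at the start to 2.18 Å at the saddle point and to 2.23 Å at the end.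

A: And the bond from copper to boron?

B: Cu2-B3 is 2.04 Å at the start and 2.03 Å in the transition state. For Cu2-B3 at the saddle point the guess stood at 2.15 Å, 0.12 Å too long. The saddle-point length of C5-B3 is left out, as the method fixes it less well.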